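`C/[N+:2]([CH2-:6])=[CH:4]/C.C[Se][CH:8]=[CH2:5]>>C[Se][C@@H:8]1[CH2:6][N:2](C)[C@@H:4](C)[CH2:5]1`

`C/[N+:2]([CH2-:6])=[CH:4]/C.CO[CH:8]=[CH2:5]>>CO[C@@H:8]1[CH2:6][N:2](C)[C@@H:4](C)[CH2:5]1`

The pair shown is made of two reactions of a single class: from left to right as drawn, a 1,3-dipolar cycloaddition of an azomethine ylide to an alkene each time.

Same in both: one azomethine ylide on the left-hand side, with C6 as its methylene end, N2 in the middle bearing a methyl group, and C4 bearing a methyl group. N2 carries the positive formal charge and C6 the negative one. Its partner on the left is an alkene, with C5 as the methylene end and C8 carrying the varied group. The right-hand side is one uncharged molecule, a saturated ring of five atoms: N2, C4, C5, C8, C6. New there are C4-C5 and C6-C8, so two bonds form. C4-N2 drops to a single bond, and so does C5-C8; no pair of atoms loses its link outright. The changed group: the methylseleno member has a methylseleno group, joined through selenium, and the methoxy member has a methoxy group, joined through oxygen. On the left it sits on alkene carbon C8, on the right on ring carbon C8: on each side, an atom whose bonds change.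

Right-hand side less left-hand side, taken between the separate, relaxed molecules of the two sides: that is either member's reaction energy; which member has the lower, that is the more negative, reaction energy is said only for differences above 1.0 kcal/mol; the structures of reactants and products were optimised once, in the gas phase, and both media use them; the reaction energies compared are electronic ones, from the single level B3LYP-D3(BJ)/def2-SVP.

The methylseleno member has a reaction energy of -65.8 kcal/mol in the gas phase, the methoxy member one of -62.7 kcal/mol; the methylseleno member's reaction energy is the lower of the two, by 3.1 kcal/mol.

In a conductor-like polarizable continuum model of toluene the reaction energy of the methylseleno member is -64.6 kcal/mol and that of the methoxy member -61.4 kcal/mol, so that the methylseleno member lies 3.2 kcal/mol lower.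

The difference, the methoxy member's reaction energy less the methylseleno member's, is itself a reaction energy: that of a formal exchange, the methoxy member's reaction run forwards and the methylseleno member's run backwards.

Between the gas phase and the conductor-like model of toluene the shifts in reaction energy are +1.2 kcal/mol for the methylseleno member, +1.3 kcal/mol for the methoxy member; that takes the difference from +3.1 kcal/mol to +3.2 kcal/mol: a change of 0.1 kcal/mol.

The count for this class covers 381 pairs built from 354 reactions: by size, reaction energies shift by 2.3 kcal/mol in the median and differences change by 0.3 kcal/mol; eight in ten differences change by no more than 0.5 kcal/mol; a lower member can be named in the gas phase in 298 pairs: in the conductor-like model of toluene the same member is lower in 288, the other in none, and the call is too close in 10; this pair is part of that count.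

If the pair is a new one of this class, the difference in the conductor-like model of toluene can be put equal to the one in the gas phase, a rule that is off by 0.5 kcal/mol or less eight times out of ten; in 288 of the 298 ranked pairs the lower member stays the same; the 0.3 kcal/mol of a difference compares with 2.3 kcal/mol for a reaction energy on its own: at least double; the accuracy of the continuum model is not what these counts test.

Held against that rule, this pair's difference changes by 0.1 kcal/mol, within the rule's 0.5 kcal/mol; and the methylseleno member keeps the lower reaction energy from the gas phase to the conductor-like model of toluene.

How often such an estimate holds was counted on some computed cases of the class; for further cases it may hold less often.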